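`CC(C)(C)c1cccc([S@H+:3][SiH2-:6])c1`

Si6-H3 and S3-H3 are the two bonds at stake in `CC(C)(C)c1cccc([S@H+:3][SiH2-:6])c1>>CC(C)(C)c1cccc([S:3][SiH3:6])c1`: Si6-H3 forms and S3-H3 breaks. As drawn, from left to right, this step is a shift of a hydrogen from sulfur to silicon in the Lewis adduct of a silylene with a single thiol molecule, the second half of the insertion into the S-H bond, computed in the gas phase. The reactant is a benzene ring with two substituents meta to each other: a tert-butyl group on one ring carbon and S3 on another. As drawn, S3 has three bonds, to its ring carbon, to Si6 and to H3. It bears the formal positive charge and is a stereocentre, drawn with a set configuration. Si6 is bonded to S3 and to two hydrogens of its own, and it bears the formal negative charge. H3 is the atom that changes partner, and its old and new partners, S3 and Si6, are directly bonded neighbours. New in the product is the Si6-H3 bond: Si6 now bears three hydrogens and S3, S3 now bears just its ring carbon and Si6, and both formal charges are gone. Both barriers are electronic energies in the gas phase, counted from the reactant at its lowest located minimum, on geometries from B3LYP-D3(BJ)/def2-SVP. The barrier of this step: 12.9 kcal/mol at B3LYP-D3(BJ)/def2-SVP; 14.0 kcal/mol at B3LYP-D3(BJ)/def2-TZVP; the move, +1.1 kcal/mol. In its class 141 steps are computed alike, median move +1.1 kcal/mol; the middle eight tenths reach from +0.3 kcal/mol to +1.5 kcal/mol: this step lies inside that span. The class's median added to the barrier at B3LYP-D3(BJ)/def2-SVP estimates the barrier at B3LYP-D3(BJ)/def2-TZVP for a next step computed alike, 0.8 kcal/mol being the allowance: in eight of ten cases or more a counted step stayed within the allowance. With nothing added this step's barriers at B3LYP-D3(BJ)/def2-SVP and at B3LYP-D3(BJ)/def2-TZVP lie 1.1 kcal/mol apart; after the median is added the sum, 14.0 kcal/mol, stands 0.0 kcal/mol away, within the allowance. The 141 steps counted include this step.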